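Take the step as drawn, `CC[C:9](=[O:4])/[CH:7]=[C:6](/C)[O:2][C:1](=O)COC>>CC/[C:9]([O:4][C:1](=O)COC)=[CH:7]/[C:6](C)=[O:2]`: the one bond to make is O4-C1 and the one bond to break is O2-C1. The starting material `CC[C:9](=[O:4])/[CH:7]=[C:6](/C)[O:2][C:1](=O)COC` has an ethyl ketone at C9, with O4 as its carbonyl oxygen. C9 is joined through C7, a carbon with one hydrogen, to C6, and C6 carries a methyl group and O2. O2 holds the methoxyacetyl group through its carbonyl carbon C1, so the left side is an enol ester with a ketone on the other end of its carbon-carbon double bond.

Now follow the acyl carbon. C1 passes from O2 to O4, and the methoxyacetyl group stays whole on the way over. The chain between the two oxygens has to answer for that. With C1 off O2, C6-O2 rises to a double bond and C7-C6 drops to a single bond. With C1 on O4, O4-C9 drops to a single bond and C9-C7 rises to a double bond. The product `CC/[C:9](=[CH:7]/[C:6](C)=[O:2])[O:4][C:1](=O)COC` is again an enol ester carrying a ketone, but the two ends have traded roles: the ester oxygen stands on the carbon with the ethyl group, and the ketone is a methyl ketone at C6. Both sides of the arrow hold the same kinds of groups: one enol ester, one ketone, one carbon-carbon double bond. For anyone handling this compound, the plain question is how high the barrier to this acyl transfer is.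

Energies are electronic, at B3LYP-D3(BJ)/def2-SVP; the barrier is counted from the minimum at the reactant end of the path; each number in a solvent rests on single points at the gas-phase geometries and is set against the gas phase; 0.5 kcal/mol or less counts as about the same. For the passage of C1 from O2 to O4 the calculation gives a barrier of 14.0 kcal/mol in the gas phase. The atom that changes partners at this saddle point is C1, between O2 and O4. The conductor-like model raises the barrier by 0.1 kcal/mol in acetonitrile and leaves it unchanged to the tenth of a kcal/mol in toluene: both count as about the same as in the gas phase. SMD lowers the barrier by 0.2 kcal/mol in acetonitrile and lowers it by 0.2 kcal/mol in toluene: both count as about the same as in the gas phase. Which of the two continuum models is used, the conductor-like one or SMD, moves the barrier by no more than 0.5 kcal/mol for either solvent. The charges are IAO charges. The labelled atoms are, as drawn, the carbonyl carbon C1 of the methoxyacetyl group, the two oxygens O2 and O4, and the chain carbons C6, C7 and C9; at them O4-C1 forms, O2-C1 breaks, C9-C7 and C6-O2 rise to double bonds, and O4-C9 and C7-C6 drop to single bonds. The labelled atoms bear about as much charge, whatever its sign, at the transition state as at the reactant end of the path. Take 100 steps computed alike whose labelled atoms bear about as much charge, signs aside, at the transition state: acetonitrile in the conductor-like model lowers the barrier in 51 of them, leaves it about the same in 33 and raises it in 16; this step is among the 33 with about the same barrier; in SMD acetonitrile leaves this step's barrier about the same.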